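In `C#[C:2]/[C:5](=[CH:8]/C)[NH2:3]>>C#[C:2][CH:8](C)[C-:5]=[NH2+:3]` the bond to be made is C8-C2 and the bond to be broken is C5-C2. Its class: steps of two public data sets, computed anew, in which bonds between the same elements form, break and change their order in the same pattern. The reactant, `C#[C:2]/[C:5]([NH2:3])=[CH:8]/C`, is an open-chain enyne with five carbons in its main chain and no formal charges. C5 is an alkene carbon with three substituents: the ethynyl group through C2, the amino group through N3, and C8 through the double bond. C8, the other alkene carbon, bears one hydrogen and a methyl group. C2 is the inner carbon of a terminal alkyne, and its triple bond is drawn unchanged on both sides of the arrow. N3 carries two hydrogens in both structures, and the hydrogen on C8 stays on that atom. The methyl group and the terminal alkyne carbon take no part in any bond change. The ethynyl group shifts from C5 to the neighbouring C8, with C2 as the atom that changes its partner: C5-C2 breaks and C8-C2 forms in the same step. Two further bonds change as drawn: C5-C8 drops to a single bond and C5-N3 rises to a double bond. At the saddle point of this step, C2, C5 and C8 form a three-membered ring, and C5-N3 lies outside that ring. In the product, `C#[C:2][CH:8](C)[C-:5]=[NH2+:3]`, the new bond C8-C2 gives C8 four neighbours: hydrogen, the methyl group, the ethynyl group and C5. C5 now bears a formal negative charge and has two neighbours, C8 and N3, and N3 bears a formal positive charge. Electronic energies in the gas phase, barriers from the minimum at the reactant end of the path; both levels on geometries from B3LYP-D3(BJ)/def2-SVP. Between M06-2X/def2-TZVP and ωB97M-V/def2-TZVP this step's barrier moves by +1.0 kcal/mol: from 67.7 kcal/mol to 68.7 kcal/mol. The 116 steps of its class computed alike show -0.3 kcal/mol in the median for that change, eight of ten between -1.1 kcal/mol and +0.6 kcal/mol: this step lies over the upper end of that span. A small median move, -0.3 kcal/mol: what counts on a next step of this class computed alike is the allowance, 0.9 kcal/mol around the barrier at M06-2X/def2-TZVP with the median added: it held in eight of ten or more of these steps. On this step itself 67.7 kcal/mol with the median added gives 67.4 kcal/mol, 1.3 kcal/mol from the 68.7 kcal/mol at ωB97M-V/def2-TZVP: outside that allowance; without the median added the miss is 1.0 kcal/mol; this step is one of the 116 steps counted.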